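Take nothing here on trust; begin with what the drawing itself shows. In `C[C:5](C)=[N+:2]=[N-:8]` the carbon C5 carries two methyl groups and is joined to N2, and N2 is joined to the end nitrogen N8. N2 bears the formal positive charge and N8 the formal negative one. In `C[C:9]#[C:7]C(F)F` the triple bond runs between C7 and C9. C9 carries a methyl group and C7 a difluoromethyl group, and neither carbon has a hydrogen on it. C5 has none either.

With every reacting atom labelled, the reaction as drawn is `C[C:5](C)=[N+:2]=[N-:8].C[C:9]#[C:7]C(F)F>>C[C:5]1(C)[N:2]=[N:8][C:9](C)=[C:7]1C(F)F`. As drawn, from left to right, this step is a 1,3-dipolar cycloaddition of a diazo compound to an alkyne.

Now check the right-hand side atom by atom. C5 is bonded to C7 there, and N8 to C9, so two bonds form: C5-C7 and N8-C9. The methyl groups stay on C5 and C9, and the difluoromethyl group stays on C7. C5-N2 drops to a single bond. C7-C9 is drawn triple on the left and double on the right. N2-N8 is drawn double on both sides. The product is drawn with a ring of five atoms and with no formal charges.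

Two conventions come ahead of any number. The setting, unless another is named: electronic energy, B3LYP-D3(BJ)/def2-SVP, the gas phase, with a barrier measured from the complex of the two partners. The bond orders are of Wiberg's kind, in the IAO basis.

Look at C5 and C7, and at N8 and C9. How far apart do they stand near the start of the stretch in which the bonds change? The point at 2% of the stretch of the path in which the bonds change has an electronic energy at B3LYP-D3(BJ)/def2-SVP in the gas phase of 7.6 kcal/mol above the complex of the two partners, with 2.73 Å for C5-C7 (bond order 0.05), 2.65 Å for N8-C9 (0.06).

Where does the transition state lie? The transition state lies at 34% of the stretch of the path in which the bonds change.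

How high is it? The calculation finds a 14.0 kcal/mol barrier above the complex of the two partners, in electronic energy at B3LYP-D3(BJ)/def2-SVP in the gas phase, and, beside it, a 14.5 kcal/mol barrier above the complex of the two partners, in electronic energy at ωB97M-V/def2-TZVP//B3LYP-D3(BJ)/def2-SVP in the gas phase.

Back to the same four atoms. What do C5-C7 and N8-C9 look like at that point? The point at 34% of the stretch of the path in which the bonds change has an electronic energy at B3LYP-D3(BJ)/def2-SVP in the gas phase of 14.0 kcal/mol above the complex of the two partners, with 2.33 Å for C5-C7 (bond order 0.26), 2.31 Å for N8-C9 (0.24).

The point at 34% of that stretch is not the path's end: its energy stands 64.7 kcal/mol above the minimum at the product end of the path. The step as drawn has a -50.7 kcal/mol reaction energy between the minima at the two ends of the path, in electronic energy at B3LYP-D3(BJ)/def2-SVP in the gas phase.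

How far have the two forming bonds come at the transition state? The two forming bonds have made 24% of their change in bond order at the transition state, on average: by that measure (under 40% early, over 60% late) it is early; where it lies on the way, in per cent of the stretch, is another measure. The path has a single stage. On the same geometries the more reliable ωB97M-V/def2-TZVP gives this step a reaction energy of -57.9 kcal/mol.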